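`Fc1ccc([N+:10]#[C-:7])cc1.C[c:9]1[n:2][n:4][c:8](C)[n:11][n:6]1`

A methyl group sits on each of the ring carbons C8 and C9 of the tetrazine `C[c:9]1[n:2][n:4][c:8](C)[n:11][n:6]1`. Each of these carbons has two ring nitrogens as neighbours: N2 and N6 beside C9, N4 and N11 beside C8. The isocyanide `Fc1ccc([N+:10]#[C-:7])cc1` ends in C7, which is bound to N10, and N10 carries the fluorophenyl ring. The step as drawn is `Fc1ccc([N+:10]#[C-:7])cc1.C[c:9]1[n:2][n:4][c:8](C)[n:11][n:6]1>>C[C@@:9]12/[C:7](=[N:10]\c3ccc(F)cc3)[C@@:8](C)([N:4]=[N:2]1)[N:11]=[N:6]2`. The step drawn here, read from left to right, is a [4+1] cycloaddition of an isocyanide to a 1,2,4,5-tetrazine. Two bonds form, C7-C8 and C7-C9, so C7 becomes a one-atom bridge between C8 and C9. N4-N2 rises to a double bond, and N6-N11 rises to a double bond as well. Between C7 and N10 the drawn triple bond becomes a double bond, which stands outside the cage.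

The forecaster reasoned that the four ring nitrogens should pull density from C8 and C9, and it thought that the lone pair of C7 should push into the ring. It reasoned that the ring pi system should donate back into the empty orbital on C7. The forecaster pictured the bonds forming in concert with little charge separation, and it inferred the barrier from that picture. The ring should lose its stabilisation, and the bicyclic frame should cost energy. Two new carbon-carbon sigma bonds and the relaxed isocyanide triple bond should release a good deal of energy. The balance was expected to be downhill.

The question now is how high the saddle point stands. What follows is electronic energy at ωB97M-V/def2-TZVP on geometries from B3LYP-D3(BJ)/def2-SVP in the gas phase wherever nothing else is named, with each barrier counted from the separated molecules. The calculation gives an 18.0 kcal/mol barrier in electronic energy above the separated molecules at ωB97M-V/def2-TZVP//B3LYP-D3(BJ)/def2-SVP in the gas phase. The blind forecast of 17.0 kcal/mol for the barrier in electronic energy above the separated molecules at ωB97M-V/def2-TZVP//B3LYP-D3(BJ)/def2-SVP in the gas phase was 1.0 kcal/mol too low, which counts as a hit.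

A second starting point is the complex of the two partners, the minimum at the reactant end of the path. From there the step faces a 23.7 kcal/mol barrier in electronic energy above the complex of the two partners at ωB97M-V/def2-TZVP//B3LYP-D3(BJ)/def2-SVP in the gas phase.

The next question is how the number depends on the level. The barrier in electronic energy above the separated molecules in the gas phase, always with the saddle point and the minima on both sides as optimised at B3LYP-D3(BJ)/def2-SVP, comes to 13.9 kcal/mol at B3LYP-D3(BJ)/def2-SVP, 8.5 kcal/mol at PBE0-D3(BJ)/def2-SVP, 16.2 kcal/mol at ωB97X-D/def2-SVP, 18.8 kcal/mol at ωB97X-D/def2-TZVP and 18.0 kcal/mol at ωB97M-V/def2-TZVP. A comparison with the level of the geometries comes next. Set against B3LYP-D3(BJ)/def2-SVP, PBE0-D3(BJ)/def2-SVP//B3LYP-D3(BJ)/def2-SVP lowers the barrier, counted from the separated molecules, by 5.4 kcal/mol, both in electronic energy in the gas phase. In the same way, set against B3LYP-D3(BJ)/def2-SVP, ωB97X-D/def2-SVP//B3LYP-D3(BJ)/def2-SVP raises the barrier, counted from the separated molecules, by 2.3 kcal/mol, both in electronic energy in the gas phase. The third comparison is this: set against B3LYP-D3(BJ)/def2-SVP, ωB97X-D/def2-TZVP//B3LYP-D3(BJ)/def2-SVP raises the barrier, counted from the separated molecules, by 4.9 kcal/mol, both in electronic energy in the gas phase.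

The path closes with a reaction energy of -2.9 kcal/mol in electronic energy between the minima at the two ends of the path at ωB97M-V/def2-TZVP//B3LYP-D3(BJ)/def2-SVP in the gas phase. A second value is a reaction energy of 1.2 kcal/mol in electronic energy between the minima at the two ends of the path at B3LYP-D3(BJ)/def2-SVP in the gas phase. The overall balance is a reaction energy of -8.7 kcal/mol in electronic energy between the separate, relaxed molecules of the two sides at ωB97M-V/def2-TZVP//B3LYP-D3(BJ)/def2-SVP in the gas phase. The blind forecast of -18.0 kcal/mol for the reaction energy in electronic energy between the separate, relaxed molecules of the two sides at ωB97M-V/def2-TZVP//B3LYP-D3(BJ)/def2-SVP in the gas phase was 9.3 kcal/mol too low.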